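`Cl[C:6]1=[CH:5][CH:4]=[CH:9]CC1.O=C[CH:8]=[CH2:7]`

Six atoms make up the ring in which the bonds change at the saddle point: C6, C5, C4 and C9 of the chlorinated diene `ClC1=CC=CCC1`, and C7 and C8 of the enal `C=CC=O`. In labelled form the step is `Cl[C:6]1=[CH:5][CH:4]=[CH:9]CC1.O=C[CH:8]=[CH2:7]>>O=C[C@H:8]1[C@:6]2(Cl)CC[C@@H:9]([CH:4]=[CH:5]2)[CH2:7]1`.

What has to happen within that ring? Two bonds form. C6-C8 forms between the carbon that carries the chlorine and the carbon next to the aldehyde group. C9-C7 forms between the other end of the diene and the methylene end of the enal. C5-C4 rises to a double bond. C6-C5 drops to a single bond, C4-C9 drops to a single bond, and C8-C7 drops to a single bond. The product is the bicycle `O=C[C@@H]1C[C@@H]2C=C[C@@]1(Cl)CC2`, with chlorine on a bridgehead carbon.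

In what arrangement do the two molecules meet? The transition state that was located is endo, with the enal s-cis. Its geometry, and the geometries of the minima on both sides, were optimised at B3LYP-D3(BJ)/def2-SVP in the gas phase; every other level named below is a single point on those structures.

How high is the barrier, and how does the number differ with the level that is asked? A convention is needed before any energy: what follows is electronic energy at B3LYP-D3(BJ)/def2-SVP in the gas phase wherever nothing else is named, with each barrier counted from the separated molecules. For the geometry's own level the result is a barrier in electronic energy above the separated molecules at B3LYP-D3(BJ)/def2-SVP in the gas phase that comes to 8.6 kcal/mol.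

What do the other levels give for the same saddle point? Taken by name, the next level yields a barrier in electronic energy above the separated molecules at B3LYP/6-31G(d)//B3LYP-D3(BJ)/def2-SVP in the gas phase that comes to 20.2 kcal/mol. Then comes a barrier in electronic energy above the separated molecules at M06-2X/6-311+G(d,p)//B3LYP-D3(BJ)/def2-SVP in the gas phase that comes to 13.2 kcal/mol. With the other basis set the same functional returns a barrier in electronic energy above the separated molecules at M06-2X/def2-TZVP//B3LYP-D3(BJ)/def2-SVP in the gas phase that comes to 15.4 kcal/mol. Two levels remain, and they bring a barrier in electronic energy above the separated molecules at PBE0-D3(BJ)/def2-TZVP//B3LYP-D3(BJ)/def2-SVP in the gas phase that comes to 10.7 kcal/mol and a barrier in electronic energy above the separated molecules at ωB97M-V/def2-TZVP//B3LYP-D3(BJ)/def2-SVP in the gas phase that comes to 16.4 kcal/mol.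

What does the step release? At the geometry's own level the calculation finds a reaction energy of -35.2 kcal/mol in electronic energy between the separate, relaxed molecules of the two sides at B3LYP-D3(BJ)/def2-SVP in the gas phase. The next single point has a reaction energy of -24.2 kcal/mol in electronic energy between the separate, relaxed molecules of the two sides at B3LYP/6-31G(d)//B3LYP-D3(BJ)/def2-SVP in the gas phase. After it stand a reaction energy of -37.1 kcal/mol in electronic energy between the separate, relaxed molecules of the two sides at M06-2X/6-311+G(d,p)//B3LYP-D3(BJ)/def2-SVP in the gas phase and a reaction energy of -33.8 kcal/mol in electronic energy between the separate, relaxed molecules of the two sides at M06-2X/def2-TZVP//B3LYP-D3(BJ)/def2-SVP in the gas phase. The remaining two are a reaction energy of -37.9 kcal/mol in electronic energy between the separate, relaxed molecules of the two sides at PBE0-D3(BJ)/def2-TZVP//B3LYP-D3(BJ)/def2-SVP in the gas phase and a reaction energy of -37.1 kcal/mol in electronic energy between the separate, relaxed molecules of the two sides at ωB97M-V/def2-TZVP//B3LYP-D3(BJ)/def2-SVP in the gas phase.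

How large is each shift of the barrier against the geometry's own level? Set against B3LYP-D3(BJ)/def2-SVP, B3LYP/6-31G(d)//B3LYP-D3(BJ)/def2-SVP raises the barrier, counted from the separated molecules, by 11.6 kcal/mol, both in electronic energy in the gas phase. Set against B3LYP-D3(BJ)/def2-SVP, M06-2X/6-311+G(d,p)//B3LYP-D3(BJ)/def2-SVP raises the barrier, counted from the separated molecules, by 4.6 kcal/mol, both in electronic energy in the gas phase. Set against B3LYP-D3(BJ)/def2-SVP, M06-2X/def2-TZVP//B3LYP-D3(BJ)/def2-SVP raises the barrier, counted from the separated molecules, by 6.8 kcal/mol, both in electronic energy in the gas phase. Set against B3LYP-D3(BJ)/def2-SVP, PBE0-D3(BJ)/def2-TZVP//B3LYP-D3(BJ)/def2-SVP raises the barrier, counted from the separated molecules, by 2.0 kcal/mol, both in electronic energy in the gas phase. Set against B3LYP-D3(BJ)/def2-SVP, ωB97M-V/def2-TZVP//B3LYP-D3(BJ)/def2-SVP raises the barrier, counted from the separated molecules, by 7.8 kcal/mol, both in electronic energy in the gas phase.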